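`CC(C)/[C:7](C)=[S+:1]/[O-:9].C[C:5]#[C:6]Br>>CC(C)[C@:7]1(C)[S:1][O:9][C:5](C)=[C:6]1Br`

`C/[C:7](CC#N)=[S+:1]\[O-:9].C[C:5]#[C:6]Br>>C[C@@:7]1(CC#N)[S:1][O:9][C:5](C)=[C:6]1Br`

Read from left to right, both reactions drawn here are of one class: each is a 1,3-dipolar cycloaddition of a sulfine (a thiocarbonyl oxide) to an alkyne.

What stays the same in both reactions is the alkyne, which carries a methyl group on C5 and a bromine atom on C6, and the reacting core of the sulfine. In that core C7 is doubly bonded to S1, S1 bears a formal positive charge, and O9, singly bonded to S1, bears a formal negative charge. C7 also carries a methyl group in both the isopropyl member and the cyanomethyl member. Two bonds form in each reaction: C7-C6 forms at one end of the alkyne and O9-C5 forms at the other. No bond breaks as drawn. C7-S1 drops to a single bond, and C6-C5, a triple bond in the alkyne, becomes a double bond. The one group that is changed is the remaining substituent on C7: an isopropyl group in the isopropyl member, and in the cyanomethyl member a methylene carbon bearing a cyano group. It sits directly on C7, the atom at which C7-C6 forms. Each product is a neutral five-membered ring of C7, S1, O9, C5 and C6, with methyl on C5 and bromine on C6.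

One set of geometries, from B3LYP-D3(BJ)/def2-SVP, serves both levels; for either member a barrier is the height above the separated molecules; which barrier is the lower is said only for gaps over 1.0 kcal/mol; every barrier below is an electronic energy in the gas phase. At B3LYP-D3(BJ)/def2-SVP the calculation gives 12.9 kcal/mol for the isopropyl member and 12.3 kcal/mol for the cyanomethyl member: the two lie 0.6 kcal/mol apart, too close to call. For the isopropyl member the barrier at B3LYP-D3(BJ)/def2-TZVP is 20.8 kcal/mol, for the cyanomethyl member it is 19.2 kcal/mol; the gap is 1.6 kcal/mol, and the lower barrier is the cyanomethyl member's. With the change of level the isopropyl member's barrier moves by +7.9 kcal/mol and the cyanomethyl member's by +6.9 kcal/mol: the gap (the cyanomethyl member's barrier less the isopropyl member's) goes from -0.6 kcal/mol to -1.6 kcal/mol and so moves by 1.0 kcal/mol. With 562 pairs of 457 reactions of this class counted, a barrier's move has a median size of 8.1 kcal/mol, a gap's move one of 0.6 kcal/mol, and eight of ten gaps move by no more than 1.0 kcal/mol; the order that is called at B3LYP-D3(BJ)/def2-SVP, in 276 pairs, stands at B3LYP-D3(BJ)/def2-TZVP in 217, is turned round in none and is too close to call in 59; this pair is among those counted. Where a further pair of the class comes in, the gap at B3LYP-D3(BJ)/def2-TZVP is estimated as the gap at B3LYP-D3(BJ)/def2-SVP, plus or minus 1.0 kcal/mol in eight cases of ten; the barriers themselves move at least twice as far: 8.1 kcal/mol in the median against 0.6 kcal/mol; what is counted is how the change of level carries through a pair, not the error of either level. This pair's gap moves by 1.0 kcal/mol, within the 1.0 kcal/mol that eight of ten keep; at B3LYP-D3(BJ)/def2-SVP the two are too close to call; at B3LYP-D3(BJ)/def2-TZVP the cyanomethyl member has the lower barrier.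

How often such an estimate holds was counted on some computed cases of the class; for further cases it may hold less often.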